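`CC(=O)[C:4]1=[CH:5][C@@H:7](c2ccccc2)[N:1]=[N:9][CH2:6]1`

Start with what you can read off the ring, and keep your eye on the atoms around the two nitrogens. N1 and N9 are joined by a double bond. N1 is bonded to C7, which carries a phenyl group and a hydrogen. N9 is bonded to C6, a bare methylene. C7 is bonded to C5, C6 is bonded to C4, and C4 and C5 share the ring's carbon-carbon double bond. The acetyl group sits on C4, right next to C6. Count the ring and you get six atoms. Here is the step as drawn: `CC(=O)[C:4]1=[CH:5][C@@H:7](c2ccccc2)[N:1]=[N:9][CH2:6]1>>CC(=O)[C:4](/[CH:5]=[CH:7]\c1ccccc1)=[CH2:6].[N:1]#[N:9]`. The step drawn here, read from left to right, is a retro-Diels-Alder loss of dinitrogen from a 3,6-dihydropyridazine to a diene.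

What must change? Two bonds break, C7-N1 and C6-N9. C5-C4 drops to a single bond, while C7-C5 and C4-C6 each rise to a double bond. N1 and N9 leave as dinitrogen.

What would a forecaster make of this? The forecaster expected one transition state with both carbon-nitrogen bonds stretched and no intermediate on the way. The forecaster reasoned that breaking C7-N1 would put radical or carbanion-like character on a carbon both benzylic and allylic, and that such a carbon would be well stabilized. It thought the bare methylene C6 would get weaker support through the acetyl-bearing C4. The forecaster concluded that C7-N1 would change before C6-N9. It argued that the nitrogen-nitrogen triple bond and the conjugated diene would give a large driving force, and it expected an early transition state. The forecaster thought the two ring bonds would be weakened by their allylic and benzylic positions, and it guessed the barrier from that.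

Now follow the path from the reactant end. Unless something else is named, an energy here is an electronic energy at B3LYP-D3(BJ)/def2-SVP in the gas phase, and a barrier is counted from the minimum at the reactant end of the path. The bond orders are of Wiberg's kind, in the IAO basis. Keep your eyes on C7-N1 and C6-N9 as you go: 1% into the stretch of the path in which the bonds change, the electronic energy at B3LYP-D3(BJ)/def2-SVP in the gas phase stands at 2.3 kcal/mol above the minimum at the reactant end of the path; C7-N1 is 1.61 Å long (bond order 0.83), C6-N9 is 1.52 Å long (0.92).

Where does the transition state lie? The transition state comes at 30% of the stretch of the path in which the bonds change. In the calculation, the climb to it is a barrier in electronic energy above the minimum at the reactant end of the path at B3LYP-D3(BJ)/def2-SVP in the gas phase that comes to 7.4 kcal/mol. Beside it stands a barrier in electronic energy above the minimum at the reactant end of the path at ωB97M-V/def2-TZVP//B3LYP-D3(BJ)/def2-SVP in the gas phase that comes to 12.1 kcal/mol. On the height of the climb, the blind forecast of 26.0 kcal/mol for the barrier in electronic energy above the minimum at the reactant end of the path at B3LYP-D3(BJ)/def2-SVP in the gas phase was 18.6 kcal/mol too high. The blind forecast that the transition state would be early holds: judged by how far the bond changes have come, the transition state is early. And the shape of the path? The forecast that the path would run in one stage holds: the path has a single stage. As for the sequence of the two carbon-nitrogen bonds, the forecast that C7-N1 would change before C6-N9 along the path has the numbers leaning its way: they put C7-N1 ahead, though not by enough on every measure for a firm call.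

How much remains of C7-N1 and C6-N9 further along? 77% into the stretch of the path in which the bonds change, the electronic energy at B3LYP-D3(BJ)/def2-SVP in the gas phase stands at 12.4 kcal/mol below the minimum at the reactant end of the path; C7-N1 is 2.38 Å long (bond order 0.09), C6-N9 is 2.22 Å long (0.13). At 77% of that stretch the path is not yet at its end: the energy there lies 20.4 kcal/mol above the minimum at the product end of the path. The calculation gives a reaction energy in electronic energy between the minima at the two ends of the path at B3LYP-D3(BJ)/def2-SVP in the gas phase that comes to -32.8 kcal/mol.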